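On seeing the structures, the forecaster thought of a four-centre fragmentation of an open chain into two pieces. The reactant is `[H]/N=[C:4](\[O:3]C)[CH:6](C)[CH:9]=C`, and the products are `C[CH:6]=[C:4]=N` and `C=[CH:9][O:3]C`. Read off the drawings, the methoxy oxygen O3 sits on C4 in the reactant and on C9 in the second product. C9-O3 forms, C6-C9 breaks and C4-O3 breaks. The four atoms O3, C4, C6 and C9 make up a ring of four at the transition state.

The forecaster reasoned that a four-membered loop of this kind would be cramped and orbitally awkward, so the barrier should be large. It reasoned that two things would soften the cost. The nitrogen on C4 was thought to let the developing cumulene spread its electrons. The forecaster judged that the vinyl carbon C9 would need little rehybridisation on taking up the oxygen. The forecaster argued that the exchange of sigma bonds for pi bonds should make the step cost energy overall. The forecaster concluded that the transition state should therefore look like the products. It expected C6-C9 to be well stretched and the new C9-O3 bond to be largely made there.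

Now to the geometry at the saddle point. The calculation gives 1.62 Å for C9-O3 and 1.66 Å for C6-C9 and 2.06 Å for C4-O3 at the transition state. A word on the bookkeeping for what comes next: charges are IAO charges and bond orders are Wiberg bond orders in the IAO basis, at B3LYP-D3(BJ)/def2-SVP on the data set's geometries. For the bond to the departing oxygen the calculation gives a bond order of 0.28 for C4-O3 at the transition state, and for the new bond it gives a bond order of 0.64 for C9-O3. The carbon-carbon bond shows a bond order of 0.78 for C6-C9. On how much each has changed: C9-O3 has made 60% of its change in bond order, and C4-O3 has made 74% of its change in bond order. For the carbon-carbon bond, C6-C9 has made 22% of its change in bond order. On the two breaking bonds: at the transition state, C4-O3 is further along than C6-C9. Over the whole set, the three forming and breaking bonds have made 52% of their change in bond order on average at the transition state. The calculation also gives a synchronicity of 0.71 at the transition state. The charges on the two ends of the departing bond are 0.33 e on C4 at the transition state and -0.43 e on O3.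

With the geometry in hand, the question is how high the saddle point stands. On conventions: unless something else is named, an energy here is an electronic energy at B3LYP-D3/TZVP in the gas phase, and a barrier is counted from the reactant as the data set optimised it on its own. The saddle point and the energies, at B3LYP-D3/TZVP, come from the RGD1 data set, which assigned the saddle point to this reaction with a trained classifier and reports no path followed from it at a DFT level; ours, on the data set's geometries, are the bond orders and charges, at B3LYP-D3(BJ)/def2-SVP. The calculation gives a barrier in electronic energy at B3LYP-D3/TZVP in the gas phase (above the reactant as the data set optimised it on its own) that comes to 92.8 kcal/mol. For the balance between the two sides it gives a reaction energy in electronic energy at B3LYP-D3/TZVP in the gas phase (between the molecules of the two sides, each as the data set optimised it on its own) that comes to 36.9 kcal/mol. For the way back, ketenimine plus vinyl ether, it gives a reverse barrier in electronic energy at B3LYP-D3/TZVP in the gas phase (above the separate products, each as the data set optimised it on its own) that comes to 55.9 kcal/mol.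

That leaves the verdicts, item by item. On the barrier: the blind forecast of 56.0 kcal/mol for the barrier in electronic energy at B3LYP-D3/TZVP in the gas phase (above the reactant as the data set optimised it on its own) lies 36.8 kcal/mol under the calculated value. On the new carbon-oxygen bond: the blind forecast of 1.95 Å for C9-O3 at the transition state is 0.33 Å longer than the calculated value. On the carbon-carbon bond: the forecast of 2.15 Å for C6-C9 is 0.49 Å longer than the calculated value. On the position of the saddle point: the blind forecast that the transition state would be late does not hold: the saddle point is central.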